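Begin at the reactant end of the path, before any bond has started to change. Two molecules stand there, and the whole step is drawn as `CC(=O)[CH:3]=[N+:4]=[N-:8].COB(OC)[C:9]#[CH:1]>>COB(OC)[C:9]1=[CH:1][N:8]=[N:4][C@@H:3]1C(C)=O`. As drawn, from left to right, this step is a 1,3-dipolar cycloaddition of a diazo compound to an alkyne.

What are the two molecules? The diazo compound is `CC(=O)[CH:3]=[N+:4]=[N-:8]`. Its C3 carries a hydrogen and an acetyl group, and C3 is bonded to N4, which is bonded in turn to the terminal N8. As drawn, N4 bears a positive formal charge and N8 a negative one. The alkyne is `[CH:1]#[C:9]B(OC)OC`. Its C9 carries a boron atom, and that boron carries two methoxy groups. C1, at the other end of the triple bond, carries a hydrogen.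

What has to happen to get from the left side of the arrow to the right? Two bonds form. C3-C9 forms, and it joins the carbon with the acetyl group to the carbon with the boron. N8-C1 forms, and it joins the terminal nitrogen to the alkyne carbon with the hydrogen. No bond breaks as drawn: every atom of both molecules is still there in the product, `COB(OC)[C:9]1=[CH:1][N:8]=[N:4][C@@H:3]1C(C)=O`. C3-N4 drops to a single bond. C9-C1 goes from a triple bond to a double bond. Between N4 and N8 the drawing shows a double bond on both sides of the arrow, and the formal charges on those two atoms are gone in the product.

Where do the groups end up? The new ring runs from C3 to C9, on to C1, N8 and N4, and back to C3. C3 is now a saturated ring carbon that still holds its hydrogen and its acetyl group, and the product is drawn with a defined configuration there. C9 still holds the boron with its two methoxy groups, and C1 still holds its hydrogen.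

Now to the path between the two ends. At its saddle point the reacting atoms form a ring of five atoms, with the carbonyl of the acetyl group turned s-trans to the reacting C3-N4 double bond. How far have the two forming bonds come at that point, and how does that compare with other steps of this class?

At B3LYP-D3(BJ)/def2-SVP in the gas phase: electronic energies, counted from the complex of the two partners; a bond's progress is the share made of its change in Wiberg bond order between the path's two ends. 20.9 kcal/mol is the barrier, -34.4 kcal/mol the reaction energy. At the saddle point C3-C9 measures 2.26 Å (bond order 0.30) and N8-C1 measures 2.11 Å (bond order 0.36). On the mean the two forming bonds have come 31% of their way at the saddle point; the 233 steps of its class computed alike show a median of 27%, eight of ten between 23% and 30%: this step lies at the upper edge of that span, within a point of its end. Halved at the median of their reaction energies, -44.0 kcal/mol, these steps show a median of 25% at the saddle points of the more downhill half and of 28% in the other half: in this class the bonds have come less far at the saddle points of the more downhill steps; this step is of the less downhill half. Beside two other classes computed alike, from the most downhill on, each with its median reaction energy and the median of how far the bonds have come at its saddle points: this step's own class, 233 steps: -44.0 kcal/mol, 27%; 165 steps of the kind a hetero-Diels-Alder reaction of a heterodiene with an alkene: -29.0 kcal/mol, 35%; 632 steps of the kind an electrocyclic ring opening of a cyclobutenone to a vinylketene: -1.5 kcal/mol, 59%. A next step of this step's class has 4 points to allow for around the class's median: eight of ten or more of its steps keep within that; less far the more downhill that next step is.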